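`CCC[C@:1]1(c2ccccc2)[CH2:8][C:2](=O)[O:5]1`

A phenyl ring and an unbranched propyl chain sit on C1, the ring carbon bonded to O5, in the reaction as drawn: `CCC[C@:1]1(c2ccccc2)[CH2:8][C:2](=O)[O:5]1>>CCC[C:1](c1ccccc1)=[CH2:8].O=[C:2]=[O:5]`. As drawn, from left to right, this step is a loss of carbon dioxide from a beta-lactone ([2+2] cycloreversion to an alkene). The lactone ring of the reactant has four members. Its members are C1, C8, C2 and O5, joined in that sequence, with O5 closing back onto C1. C1 carries four different substituents, namely phenyl, propyl, O5 and C8, and has no hydrogen; the drawing marks it as a stereocentre of defined configuration. C8 is a methylene group, with two hydrogens and no other substituent, and it lies between C1 and the carbonyl carbon C2. C2 bears the exocyclic carbonyl oxygen, which has no label, and is bonded to the ring oxygen O5, so C2 and O5 form the ester linkage of the lactone. O5 has no neighbours beyond C1 and C2. The propyl chain and the phenyl ring stand outside the list of changing bonds, and each stays attached to C1 on both sides of the arrow. Two ring bonds break: C8-C2 and C1-O5. These two single bonds share no atom, so the ring separates into two fragments, one holding C1 and C8, the other C2 and O5. The C8-C1 bond rises to a double bond, and the O5-C2 bond rises to a double bond. In the new alkene, C1 bears phenyl and propyl and is no longer a stereocentre, while C8 is a methylene end. C2 now bears two double-bonded oxygens, O5 and the unlabelled one, in a molecule of carbon dioxide. Barriers from the reactant at its lowest located minimum, in electronic energy, in the gas phase, on geometries optimised at B3LYP-D3(BJ)/def2-SVP. This step's barrier is 31.4 kcal/mol at B3LYP-D3(BJ)/def2-SVP and 38.0 kcal/mol at ωB97M-V/def2-TZVP: it moves by +6.6 kcal/mol. The 166 steps of its class computed alike show +6.4 kcal/mol in the median for that change, eight of ten between +4.3 kcal/mol and +8.0 kcal/mol: this step lies inside that span. In eight of ten or more of these steps the class's median, added to the barrier at B3LYP-D3(BJ)/def2-SVP, gave the barrier at ωB97M-V/def2-TZVP to within 2.1 kcal/mol: on a next step of the class computed alike allow for that much. This step's own sum, 37.8 kcal/mol, misses its barrier at ωB97M-V/def2-TZVP by 0.2 kcal/mol: within the allowance.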